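The question is how high the barrier of the step `FC(F)(F)c1ccc([N:8]=[N+:9]=[N-:4])cc1.c1coc([C:1]#[CH:6])c1>>FC(F)(F)c1ccc(-[n:8]2[n:9][n:4][cH:6][c:1]2-c2ccco2)cc1` stands and what its transition state looks like.

At first sight the forecaster reasoned that the trifluoromethyl group on the aryl ring should lower the accepting orbital of the azide. As drawn, from left to right, this step is a 1,3-dipolar cycloaddition of an azide to an alkyne. Partner A is `[N-:4]=[N+:9]=[N:8]c1ccc(C(F)(F)F)cc1`, which bears N4, N8 and N9, and partner B is `[CH:6]#[C:1]c1ccco1`, which bears C1 and C6.

Partner A carries its three nitrogens as a chain, with N8 bound to the benzene ring, N9 in the middle and N4 at the free end, and the trifluoromethyl group stands on the ring carbon opposite N8. Partner B has a triple bond between C1 and C6; C6 bears the hydrogen and C1 bears the furan ring, at the ring carbon next to oxygen. As drawn, N8-C1 and N4-C6 are the two bonds that form. The drawn product holds a new five-membered ring of three nitrogens and two carbons. In that ring the aryl group stands on N8 and the furan ring on the neighbouring C1, while C6 keeps its hydrogen.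

The forecaster expected the furan ring to raise the donating orbital of partner B. That pairing of orbitals should ease the step a little. The forecaster still assumed a cost at the saddle point, since the linear azide would have to bend and the alkyne would have to distort. The forecaster concluded with one figure for the climb above the complex of the two partners, weighing the help of the orbitals against that cost.

Turning to the two forming bonds, the forecaster expected them to differ in length. N4-C6 should be the shorter one, since it would join the unsubstituted end nitrogen to the open terminal carbon. N8-C1 should stay the longer one, since it would join the aryl-bearing nitrogen to the furyl-bearing carbon with weaker overlap at that end. The forecaster pictured both distances as remote from finished single bonds and the azide as only partly bent, and it concluded that the transition state would be central.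

Now to the calculation, beginning with the geometry. The optimised saddle point has a single imaginary frequency of 411i cm-1, and the path has a single stage. It shows N4-C6 measuring 2.04 Å at the transition state. The forecast of 2.15 Å for N4-C6 turned out 0.11 Å too long, which counts as a hit. The other forming bond comes out with N8-C1 measuring 2.34 Å. The forecast of 2.35 Å for N8-C1 turned out 0.01 Å too long, which counts as a hit. In the closed ring the path ends with N4-C6 measuring 1.36 Å at the product end of the path and N8-C1 measuring 1.37 Å.

The energy comes next. Energies are given in electronic energy at ωB97M-V/def2-TZVP//B3LYP-D3(BJ)/def2-SVP in the gas phase and a barrier is counted from the complex of the two partners, unless something else is named. For the climb to this saddle point the calculation gives a 25.9 kcal/mol barrier at ωB97M-V/def2-TZVP//B3LYP-D3(BJ)/def2-SVP in the gas phase, in electronic energy, above the complex of the two partners. The blind forecast of 24.0 kcal/mol for the barrier in electronic energy above the complex of the two partners at ωB97M-V/def2-TZVP//B3LYP-D3(BJ)/def2-SVP in the gas phase turned out 1.9 kcal/mol too low, which counts as a hit. The step as a whole comes out with a reaction energy of -63.4 kcal/mol at ωB97M-V/def2-TZVP//B3LYP-D3(BJ)/def2-SVP in the gas phase, in electronic energy, between the minima at the two ends of the path.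

What remains is the look of the transition state, and that needs a measure of bonding. The bond orders are of Wiberg's kind, in the IAO basis and the charges are IAO charges, at B3LYP-D3(BJ)/def2-SVP. The forming bonds carry a bond order of 0.37 for N4-C6 at the transition state and a bond order of 0.20 for N8-C1. Inside the partners stand a bond order of 2.08 for N9-N4 and a bond order of 2.45 for C1-C6. Along the path N4-C6 changes before N8-C1. The motion across the saddle point has its own measure: of the stretching of the two forming bonds in the imaginary mode, N4-C6 makes up 77%. Charge also moves between the two molecules: partner A has taken up 0.07 e of charge at the transition state, and partner B has given up 0.07 e of charge at the transition state. Counted against the product, N4-C6 has covered 27% of the way to its product bond order at the transition state, and N8-C1 has covered 17% of the way to its product bond order. On average the two forming bonds stand at 22% of their change in bond order, and the calculation puts a synchronicity of 0.76 at the transition state beside it. The blind forecast that the transition state would be central does not hold: the transition state is early.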